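Start with the bonds to be made and broken, read by their labels off the drawing: `[CH2:6]=[N+:5]=[N-:7].CN(C)[CH:3]=[CH2:2]>>CN(C)[C@H:3]1[N:7]=[N:5][CH2:6][CH2:2]1`. As drawn, from left to right, this step is a 1,3-dipolar cycloaddition of a diazo compound to an alkene. What are the two molecules on the left? One is diazomethane, a chain of three heavy atoms, C6, N5 and N7, with a formal positive charge on the central N5 and a formal negative charge on the terminal N7. The other is an alkene with C2 and C3 as its double-bonded carbons: C2 is a methylene end, and C3 carries one hydrogen and a dimethylamino group. What stands on the right? You find one neutral molecule with a five-membered ring of C3, N7, N5, C6 and C2. Which bonds are new? C6-C2 and N7-C3. Which are gone? No bond is lost outright. C6-N5 drops to a single bond, and C2-C3 drops to a single bond. Look at C3 in the ring: it carries N7, C2, the dimethylamino group and one hydrogen, and it is a stereocentre, drawn with one configuration. Electronic energies in the gas phase are used throughout; reaction energies are differences between the separate, relaxed molecules of the two sides; both levels are run on one set of geometries, from B3LYP-D3(BJ)/def2-SVP. At B3LYP-D3(BJ)/def2-SVP this step's reaction energy is -29.2 kcal/mol; at B3LYP-D3(BJ)/def2-TZVP it is -25.5 kcal/mol: a shift of +3.7 kcal/mol. Within the class, over 719 counted steps, shifts run from +3.8 kcal/mol to +6.3 kcal/mol in eight cases of ten, with a median of +4.7 kcal/mol; this step is among those counted and lies under that span. With a further step of this class in hand, the class's rule gives its reaction energy at B3LYP-D3(BJ)/def2-TZVP as the one at B3LYP-D3(BJ)/def2-SVP plus 4.7 kcal/mol, give or take 1.6 kcal/mol (how far the span above reaches from its median); it is the shift's spread that the margin measures: how near either level comes to the true value is another matter. Worked on this step, -29.2 kcal/mol plus 4.7 kcal/mol makes -24.5 kcal/mol, where B3LYP-D3(BJ)/def2-TZVP gives -25.5 kcal/mol; 1.0 kcal/mol apart, inside the margin; a step beyond the span's end nearer the median can still lie inside the margin, which is the span's longer side. This step's reaction energy is better taken from ωB97M-V/def2-TZVP, which on the same geometries gives -35.5 kcal/mol.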